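The step joins two molecules, drawn with labels on the reacting atoms: `C/[N+:2]([CH2-:7])=[CH:9]/[C:8](C)=O.CO[C:3](C)=[CH2:4]>>CO[C@@:3]1(C)[CH2:7][N:2](C)[C@H:9]([C:8](C)=O)[CH2:4]1`. In the first molecule, N2 carries a methyl group and the formal positive charge, and it is double-bonded to C9. C9 bears one hydrogen and an acetyl group, whose carbonyl carbon is C8. C7, the other neighbour of N2, is an unsubstituted methylene end with the formal negative charge. In the second molecule, C3 bears a methoxy group and a methyl group, and C4 is a terminal methylene. Two bonds form, C9-C4 and C7-C3. The drawn product contains a five-membered ring.

As drawn, from left to right, this step is a 1,3-dipolar cycloaddition of an azomethine ylide to an alkene.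

The forecaster reasoned that the acetyl group would delocalize the negative charge and leave the dipole a little less reactive than an unstabilized one. The methoxy group on C3 was thought to push the alkene electron-rich. The forecaster concluded that a good donor-acceptor match should still let the dipole add readily. For the energy of reaction, the forecaster reasoned that one alkene pi bond and the delocalized pi system of the ylide would give way to two strong carbon-carbon sigma bonds. It expected a strongly exothermic step and a slight penalty from the lost stabilization of the ylide.

How high is the barrier, and what does that number stand for? What follows is electronic energy at ωB97M-V/def2-TZVP on geometries from B3LYP-D3(BJ)/def2-SVP in the gas phase, with each barrier counted from the separated molecules, wherever nothing else is named. The climb to the saddle point comes to a barrier of 13.6 kcal/mol at ωB97M-V/def2-TZVP//B3LYP-D3(BJ)/def2-SVP in the gas phase, in electronic energy, above the separated molecules. The blind forecast of 11.0 kcal/mol for the barrier in electronic energy above the separated molecules at ωB97M-V/def2-TZVP//B3LYP-D3(BJ)/def2-SVP in the gas phase turned out 2.6 kcal/mol too low.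

The first setting to examine is where the count begins. The two partners also form a complex, and this second starting point gives a barrier of 16.2 kcal/mol at ωB97M-V/def2-TZVP//B3LYP-D3(BJ)/def2-SVP in the gas phase, in electronic energy, above the complex of the two partners. The distance between the two zeros can also be stated at the level of the geometries. Counted from the complex of the two partners the barrier in electronic energy at B3LYP-D3(BJ)/def2-SVP in the gas phase is 5.5 kcal/mol higher than counted from the separated molecules. Keep basis-set superposition in mind: with a double-zeta basis, partners that sit close use each other's basis functions, so the complex and the saddle point both come out a few kcal/mol too low relative to the separated molecules.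

The second setting is the level of theory, with the structures held fixed. One set of structures, the saddle point and the minima on both sides as optimised at B3LYP-D3(BJ)/def2-SVP, gives a barrier in electronic energy above the separated molecules in the gas phase of 9.0 kcal/mol at B3LYP-D3(BJ)/def2-SVP, 19.1 kcal/mol at B3LYP/6-31G(d), 13.6 kcal/mol at B3LYP-D3(BJ)/def2-TZVP, 11.3 kcal/mol at ωB97X-D/def2-SVP and 13.6 kcal/mol at ωB97M-V/def2-TZVP. The shifts can then be taken one at a time. First, going from B3LYP-D3(BJ)/def2-SVP to B3LYP/6-31G(d)//B3LYP-D3(BJ)/def2-SVP, in electronic energy in the gas phase, raises the barrier, counted from the separated molecules, by 10.1 kcal/mol. Next, going from B3LYP-D3(BJ)/def2-SVP to B3LYP-D3(BJ)/def2-TZVP//B3LYP-D3(BJ)/def2-SVP, in electronic energy in the gas phase, raises the barrier, counted from the separated molecules, by 4.6 kcal/mol. Finally, going from B3LYP-D3(BJ)/def2-SVP to ωB97X-D/def2-SVP//B3LYP-D3(BJ)/def2-SVP, in electronic energy in the gas phase, raises the barrier, counted from the separated molecules, by 2.3 kcal/mol.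

The path closes with a reaction energy of -43.3 kcal/mol at ωB97M-V/def2-TZVP//B3LYP-D3(BJ)/def2-SVP in the gas phase, in electronic energy, between the minima at the two ends of the path. The same path also carries a reaction energy of -34.0 kcal/mol at B3LYP-D3(BJ)/def2-SVP in the gas phase, in electronic energy, between the minima at the two ends of the path. The full reaction shows a reaction energy of -50.0 kcal/mol at ωB97M-V/def2-TZVP//B3LYP-D3(BJ)/def2-SVP in the gas phase, in electronic energy, between the separate, relaxed molecules of the two sides. The blind forecast of -42.0 kcal/mol for the reaction energy in electronic energy between the separate, relaxed molecules of the two sides at ωB97M-V/def2-TZVP//B3LYP-D3(BJ)/def2-SVP in the gas phase turned out 8.0 kcal/mol too high.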